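`O=[C:1]=[CH:7]Br.CC(C)(C)[CH:4]=[O:2]`

Two bonds to make here: C7-C4 forms, a new carbon-carbon bond, and C1-O2 forms, a new carbon-oxygen bond. Two drawn double bonds go with them: C7-C1 drops to a single bond, and C4-O2 drops to a single bond. Nothing is marked as breaking outright. The whole change in one line: `O=[C:1]=[CH:7]Br.CC(C)(C)[CH:4]=[O:2]>>CC(C)(C)[C@@H:4]1[C@H:7](Br)[C:1](=O)[O:2]1`.

The first molecule is bromoketene, `O=[C:1]=[CH:7]Br`. C1 is the middle carbon of the cumulated chain, with a double bond to its unlabelled oxygen and a double bond to C7. C7 is the end carbon and carries one hydrogen and the bromine.

The second molecule is pivalaldehyde, `CC(C)(C)[CH:4]=[O:2]`. C4 is the aldehyde carbon, and O2 is its carbonyl oxygen. Besides O2, C4 carries one hydrogen and a tert-butyl group, whose central carbon bears three methyl groups. That central carbon has no label, and none of its bonds is on my list of changes.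

The product is `CC(C)(C)[C@@H:4]1[C@H:7](Br)[C:1](=O)[O:2]1`. It holds a four-membered ring of three carbons and one oxygen. Reading round the ring: O2, C1, C7, C4, and back to O2.

Every substituent stays on the atom that brought it. C1 keeps the unlabelled oxygen, now as a carbonyl group in the ring, and has O2 and C7 as its ring neighbours. C7 keeps the bromine and its hydrogen, with C1 and C4 as ring neighbours. C4 keeps the tert-butyl group and its hydrogen, with C7 and O2 as ring neighbours. So the bromine and the tert-butyl group end up on adjacent ring carbons. O2 now has two carbon neighbours, C1 and C4. Both C4 and C7 are stereocentres in the product, and the drawing fixes one configuration at each.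

As drawn, this reaction is a [2+2] cycloaddition of a ketene with a carbonyl compound to a beta-lactone; a card of that class is counted over 31 such reactions that we have computed ourselves, each with a path that joins its two ends; all of them pair a monosubstituted ketene with an aliphatic aldehyde, and have 9 to 12 non-hydrogen atoms in all. The level is ωB97M-V/def2-TZVP//B3LYP-D3(BJ)/def2-SVP in the gas phase, the energies are electronic, and a barrier counts from the separated molecules. On the card the middle eight tenths of the barriers run from 11.7 kcal/mol to 23.1 kcal/mol, around a median of 17.9 kcal/mol. As an estimate for a member left out, the median of the others has a mean absolute error of 3.3 kcal/mol; for 48% of the members it lies within two kcal/mol. Made without this reaction, the estimate is 17.8 kcal/mol. Computed for this reaction itself, the barrier is 25.4 kcal/mol. That lies over the upper end of the span of the card's middle eight tenths. At 7.6 kcal/mol too low, the estimate's miss is larger than the card's mean error of 3.3 kcal/mol. At the saddle point, C7-C4: between 2.10 Å and 2.45 Å in eight of ten of the card's reactions, 2.33 Å by the card's estimate, 2.46 Å in the calculation; C1-O2: between 1.68 Å and 2.10 Å in eight of ten of the card's reactions, 1.83 Å by the card's estimate, 1.52 Å in the calculation. By how far its bonds have changed, this is a central transition state.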